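The forecaster thought of dinitrogen the moment it saw the bicycle: one azo bridge should leave, and a great deal of energy should be released.

What do the structures offer? The reactant is `C[C@H]1[C@H:6]2[N:2]=[N:4][C@:3](C)([N:9]=[N:1]2)[C@@H]1S(C)(=O)=O`. Two bridgehead carbons, C3 and C6, are joined by three bridges of two atoms each: the azo unit N1-N9, the azo unit N4-N2 and a pair of ring carbons. C3 carries a methyl group. The ring carbon next to C3 carries the methylsulfonyl group, and the ring carbon next to C6 carries a second methyl group.

Which bonds have to change? C3-N4 and N2-C6 break, and N4-N2 leaves as dinitrogen. C3-N9 and C6-N1 rise to double bonds, while N1-N9 drops to a single bond. The product is `CC1=NN=C[C@H](C)[C@H]1S(C)(=O)=O`, a six-membered ring that holds two nitrogens.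

What should the saddle point look like? The forecaster reasoned that so large a driving force would place the transition state early. The forecaster pictured the product bonds as already prefigured in the reactant. Both breaking bonds should then be stretched only modestly beyond their starting lengths.

Which of the two should stretch further? The forecaster reasoned that the methyl group would make C3 a little more willing to release its nitrogen. The forecaster judged that the sulfonyl group on the neighbouring carbon would counter this somewhat. C3-N4 was still expected to end up marginally longer than N2-C6. The forecaster concluded that the loss of nitrogen would be easy.

How far does the first breaking bond stretch in the calculation? The optimised reactant has C3-N4 at 1.50 Å at the reactant end of the path, and the saddle point has C3-N4 at 1.86 Å at the transition state. The forecast of 2.08 Å for C3-N4 came out 0.22 Å too long.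

And the other breaking bond? The computed path takes it from N2-C6 at 1.48 Å at the reactant end of the path to N2-C6 at 1.76 Å at the transition state. The forecast of 2.00 Å for N2-C6 came out 0.24 Å too long.

What do the bonds look like in electronic terms? By bond order is meant the Wiberg bond order in the IAO basis, by charge the IAO charge, at B3LYP-D3(BJ)/def2-SVP. The saddle point carries a C3-N4 bond order of 0.52 at the transition state beside an N2-C6 bond order of 0.61. Within the ring it has a C3-N9 bond order of 1.25, a C6-N1 bond order of 1.25 and an N1-N9 bond order of 1.55. The departing nitrogen pair shows an N4-N2 bond order of 2.34.

Where on the path does that place the saddle point? C3-N4 has covered 44% of the way to its product bond order, and N2-C6 has covered 37% of the way to its product bond order. On average the two breaking bonds stand at 41% of their change in bond order. The blind forecast that the transition state would be early does not hold: the saddle point is central.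

How many stages does the path have? Along the path the bonds change in one stage.

What happens to the charge on the departing nitrogens? N4 goes from -0.11 e on N4 at the reactant end of the path to -0.06 e on N4 at the transition state. N2 goes from -0.10 e on N2 at the reactant end of the path to -0.04 e on N2 at the transition state.

How much energy is at stake? Barriers are counted from the minimum at the reactant end of the path; unless something else is named they are given in electronic energy, in the gas phase, at ωB97M-V/def2-TZVP//B3LYP-D3(BJ)/def2-SVP. The step has a reaction energy in electronic energy between the minima at the two ends of the path at ωB97M-V/def2-TZVP//B3LYP-D3(BJ)/def2-SVP in the gas phase that comes to -39.1 kcal/mol.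

Does a surrounding medium change the climb? Going from the gas phase to the SMD (solvation model based on density) continuum model of acetonitrile at B3LYP-D3(BJ)/def2-SVP, in electronic energy, moves the barrier, counted from the reactant at its lowest located minimum, by 0.5 kcal/mol, which counts as about the same. Going from the gas phase to the SMD (solvation model based on density) continuum model of toluene at B3LYP-D3(BJ)/def2-SVP, in electronic energy, moves the barrier, counted from the reactant at its lowest located minimum, by 0.3 kcal/mol, which counts as about the same.

How high is the saddle point, then? On the geometries optimised at B3LYP-D3(BJ)/def2-SVP, the saddle point's and those of the minima on both sides, the barrier in electronic energy above the minimum at the reactant end of the path in the gas phase comes to 8.2 kcal/mol at B3LYP-D3(BJ)/def2-SVP, 11.6 kcal/mol at PBE0-D3(BJ)/def2-SVP, 12.6 kcal/mol at ωB97X-D/def2-SVP, 11.7 kcal/mol at ωB97X-D/def2-TZVP and 11.5 kcal/mol at ωB97M-V/def2-TZVP. The blind forecast of 13.0 kcal/mol for the barrier in electronic energy above the minimum at the reactant end of the path at ωB97M-V/def2-TZVP//B3LYP-D3(BJ)/def2-SVP in the gas phase came out 1.5 kcal/mol too high, which counts as a hit.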